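The question: which bonds are lost and which are new in `c1ccc([C@@H:9]2[C:5](C3CC3)=[CH:2][CH2:4][N:1]=[N:8]2)cc1>>c1ccc(/[CH:9]=[C:5](/C2CC2)[CH:2]=[CH2:4])cc1.[N:8]#[N:1]`, and what does the calculation give for its two sides?

C9 of the reactant `[CH:2]1=[C:5](C2CC2)[C@@H:9](c2ccccc2)[N:8]=[N:1][CH2:4]1` carries a phenyl group and one hydrogen, C5 next to it carries a cyclopropyl group, and C4 is a methylene group; the product side holds the diene `C=C/C(=C\c1ccccc1)C1CC1` and dinitrogen `N#N`. As drawn, from left to right, this step is a retro-Diels-Alder loss of dinitrogen from a 3,6-dihydropyridazine to a diene.

The reactant is one six-membered ring of four carbon atoms and two nitrogen atoms, with one carbon-carbon double bond and one nitrogen-nitrogen double bond. The two bonds that break are C9-N8 and C4-N1, the two links between the nitrogen pair and the carbon atoms of the ring. No pair of atoms that was apart in the reactant becomes bonded on the product side; each remaining change is one of bond order between atoms already joined. C9-C5 rises to a double bond, C2-C4 rises to a double bond, C5-C2 drops to a single bond, and N1-N8 rises to a triple bond. The diene is an open chain of C9, C5, C2 and C4, with the phenyl group on C9 at one end and C4 as a terminal methylene group at the other. C9 is a stereocentre in the reactant and an alkene carbon in the diene, and the drawing places its phenyl group on the same side of the new C9-C5 double bond as C2. N1 and N8 make up the whole of the second product.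

The two reaction energies told here are taken between the separate, relaxed molecules of the two sides, as the product side's energy less the reactant side's; the geometries, the harmonic frequencies and the energies all come from one level, B3LYP-D3(BJ)/def2-SVP in the gas phase; the class is one in which one molecule becomes two; each species counts as an ideal gas at 1 atm, 298.15 K. A correction of -14.9 kcal/mol leads from this step's reaction energy of -31.1 kcal/mol in electronic energy to -46.0 kcal/mol in free energy. -12.6 kcal/mol is the entropy term by itself: splitting one molecule into two trades vibration for translation and rotation; zero-point energy and thermal enthalpy make up the other -2.3 kcal/mol of the correction. Class aside, over 8,144 computed steps in which one molecule becomes two, none larger than 24 non-hydrogen atoms, the corrections centre on a median of -15.1 kcal/mol, with four in five between -17.1 kcal/mol and -13.3 kcal/mol; a step of an unknown class can go by this: take 15.1 kcal/mol off its electronic reaction energy, give or take 2.0 kcal/mol. The margin is too narrow for some kinds of splitting, though, which take off about 18 kcal/mol. Among 345 counted steps of this class the median correction is -14.8 kcal/mol; -15.4 kcal/mol to -14.1 kcal/mol holds four in five; the step told here stands inside that range. The finer rule puts the reaction energy in free energy of a further step of the class at its electronic reaction energy less 14.8 kcal/mol, margin 0.7 kcal/mol (how far that range reaches from its median); a margin here is on the correction alone, not on the reaction energy's own accuracy. On this step the coarser rule gives -46.2 kcal/mol against -46.0 kcal/mol computed: 0.2 kcal/mol apart, inside the coarser rule's margin of 2.0 kcal/mol. With the class's median instead, -31.1 kcal/mol less 14.8 kcal/mol makes -45.9 kcal/mol, 0.1 kcal/mol away from the computed -46.0 kcal/mol, inside the class's margin of 0.7 kcal/mol; the nearer estimate is the class's.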